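`CC[N:7]1[CH2:8][CH2:9][C:6]1=O>>CC[N:7]=[C:6]=O.[CH2:8]=[CH2:9]`

`CC(=O)c1ccc([N:7]2[CH2:8][CH2:9][C:6]2=O)cc1>>CC(=O)c1ccc([N:7]=[C:6]=O)cc1.[CH2:8]=[CH2:9]`

Each of the two reactions drawn here, read from left to right, is a [2+2] cycloreversion of a beta-lactam to an alkene and an isocyanate.

The single change between the two structures is the group on N7. The ethyl member carries an ethyl group there, bonded to N7 through its methylene carbon. The 4-acetylphenyl member carries a benzene ring, bonded to N7 through one ring carbon, with an acetyl group on the ring carbon opposite. The changed group therefore sits directly on a reacting atom, and the acetyl group of the 4-acetylphenyl member lies further off, at the far end of the benzene ring. Everything else in the two reactants is identical. Each reactant has a four-membered ring. The ring runs from N7 to C8, on to C9, on to C6 and back to N7. C8 and C9 are methylene carbons, and C6 is a carbonyl carbon with a double bond to its oxygen. In both members, C9-C6 and C8-N7 break. N7-C6 rises to a double bond, and C9-C8 rises to a double bond. Neither member joins atoms that were unbonded. C8 and C9 leave as ethene. N7, C6 and the oxygen remain as the isocyanate, which keeps the ethyl group or the 4-acetylphenyl group on N7.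

The zero of both barriers is the reactant at its lowest located minimum; electronic energy and the level B3LYP-D3(BJ)/def2-SVP apply to every barrier here; which barrier is the lower is said only for gaps over 1.0 kcal/mol; the geometries come from the gas phase for both media. For the ethyl member the barrier in the gas phase is 58.6 kcal/mol, for the 4-acetylphenyl member it is 58.5 kcal/mol; the gap, 0.1 kcal/mol, is too close to call. In a conductor-like polarizable continuum model of acetonitrile the calculation gives 60.1 kcal/mol for the ethyl member and 58.6 kcal/mol for the 4-acetylphenyl member; the gap is 1.5 kcal/mol, and the lower barrier is the 4-acetylphenyl member's. The barriers move by +1.5 kcal/mol for the ethyl member and by +0.1 kcal/mol for the 4-acetylphenyl member between the gas phase and the conductor-like model of acetonitrile; the 4-acetylphenyl member's barrier less the ethyl member's makes a gap of -0.1 kcal/mol before the change and of -1.5 kcal/mol after, a move of 1.4 kcal/mol. Taking the counted pairs of the class together, 41 pairs of 32 reactions, a single barrier moves by a median of 0.7 kcal/mol, the gap of a pair by a median of 0.9 kcal/mol, signs left aside; eight of ten gaps stay within 1.3 kcal/mol; of the 12 pairs with a called gap in the gas phase the order is the same in the conductor-like model of acetonitrile for 12, the other way round for none and too close to call for none; this pair is one of those counted. If a further pair of this class is in question, the gap in the gas phase stands for the gap in the conductor-like model of acetonitrile, give or take 1.3 kcal/mol in eight cases of ten; the barriers themselves move no further in this class: 0.7 kcal/mol in the median against 0.9 kcal/mol; these numbers are on the change of medium alone, not on how true the continuum model is. This pair's gap moves by 1.4 kcal/mol, beyond the allowance of 1.3 kcal/mol; the order of the two is too close to call in the gas phase and called in the conductor-like model of acetonitrile, with the 4-acetylphenyl member the lower.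

How often such an estimate holds was counted on some computed cases of the class; for further cases it may hold less often.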